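What sits on the reacting atoms in `C1=C[C@H](CCC1)c1cc(C(C)(C)C)[c:7]c(c1O)OC[CH:9]=[CH2:6]>>CC(c1cc(c(O)c2OC[C@H:9]([c:7]12)[CH2:6])[C@@H]1C=CCCC1)(C)C`? C7 is the ring carbon with the unpaired electron, flanked by the carbon bearing the tert-butyl group and the carbon bearing the allyloxy chain. In that chain, C9 is the internal alkene carbon and C6 the terminal methylene carbon. What has to change? C9-C7 forms, and C6-C9 becomes single. In the product the unpaired electron sits on C6. As drawn, the step is an attack of an aryl radical on an allyl group that makes a five-membered ring.

What would one think from the structures alone? The forecaster reasoned that an unstabilized aryl radical should add readily to a simple alkene. It reasoned that trading a pi bond for a carbon-carbon sigma bond would make the transition state early, with the forming bond long. The forecaster expected the tether to hold the alkene near C7 at the cost of a poor angle of attack. The forecaster judged that the tert-butyl group would raise the barrier only slightly. It expected frozen rotors in the allyl chain to add an entropy penalty to the electronic barrier.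

So how far apart are the two carbons at the saddle point? The optimised structure has C9-C7 at 2.29 Å at the transition state, against a C9-C7 distance of 1.53 Å at the path's end. The blind guess of 2.32 Å for C9-C7 in the transition structure turned out 0.03 Å too long. And what of the double bond that has to give way? The calculation returns a C6-C9 separation of 1.32 Å at the start of the path, then a C6-C9 distance of 1.35 Å at the saddle and a C6-C9 distance of 1.49 Å at the product end of the path.

Before any energy is quoted, its terms must be named: values are gas-phase free energy (low modes treated after Grimme, 1 atm and 298 K), counted from the starting minimum. The neural network potential OrbMol v2 produced both energies and geometries. How high does the barrier lie? The computation yields a 5.4 kcal/mol barrier. Concerning this height, the blind forecast of 6.5 kcal/mol for the barrier came out 1.1 kcal/mol too high. And the product? The step comes with a reaction energy of -27.2 kcal/mol from the first minimum to the last. The path was followed from a single starting conformer. The potential was trained to match ωB97M-V in def2-TZVPD.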